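`NC(=O)C[C@H:7]([OH:1])[CH3:2]`

Let us stand at the board and write down what has to happen. C2-H1 forms, O1-H1 breaks, C2-C7 breaks, and C7-O1 rises to a double bond. On one member the whole step reads `NC(=O)C[C@H:7]([OH:1])[CH3:2]>>[CH4:2].NC(=O)C[CH:7]=[O:1]`. The methoxymethyl and propyl members carry the same breaking bond under the label C7-C2. So one bond forms and two break, and the carbon C2 departs as methane with H1 attached, while the rest of the molecule ends as an aldehyde. In all six members the reacting atoms form a ring of four atoms at the transition state.

What differs? The group on C7, the carbon that holds both O1 and C2. We can sort the six by eye. Three members reach C7 through a methylene in an open chain: carbamoylmethyl, `[CH3:2][C@@H:7]([OH:1])CC(N)=O`; methoxymethyl, `COC[C@@H:7]([CH3:2])[OH:1]`; and propyl, `CCC[C@@H:7]([CH3:2])[OH:1]`. Three reach C7 through a carbon of a ring: oxetan-2-yl, `C[C@@H](O)[C@H]1CCO1`; oxiran-2-yl, `C[C@@H](O)[C@H]1CO1`; and 2-methylcyclopropyl (cis), `C[C@@H]1C[C@@H]1[C@@H](C)O`. As drawn, the ring in oxetan-2-yl has four atoms, and the rings in oxiran-2-yl and 2-methylcyclopropyl (cis) have three each.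

We can also sort by what stands on the carbon attached to C7. In oxetan-2-yl, oxiran-2-yl and methoxymethyl, that carbon bears an oxygen. In carbamoylmethyl, it bears a carbonyl carbon that carries nitrogen. In propyl and 2-methylcyclopropyl (cis), it bears carbon and hydrogen alone.

So we have three questions for the board. How high is the climb for each member? How far has each bond come at the saddle point? And which other quantity moves along with the climb?

We fix the convention now: unless something else is named, an energy here is an electronic energy at ωB97M-V/def2-TZVP on geometries from B3LYP-D3(BJ)/def2-SVP in the gas phase, and a barrier is counted from the minimum at the reactant end of the path.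

We take the members in pairs. In the calculation, the barrier in electronic energy above the minimum at the reactant end of the path at ωB97M-V/def2-TZVP//B3LYP-D3(BJ)/def2-SVP in the gas phase for the oxetan-2-yl member, 90.9 kcal/mol, is higher than that for the carbamoylmethyl member, 87.5 kcal/mol. Computed for the next two members, the barrier in electronic energy above the minimum at the reactant end of the path at ωB97M-V/def2-TZVP//B3LYP-D3(BJ)/def2-SVP in the gas phase for the methoxymethyl member, 89.2 kcal/mol, is lower than that for the oxiran-2-yl member, 90.6 kcal/mol. For the remaining pair, the barrier in electronic energy above the minimum at the reactant end of the path at ωB97M-V/def2-TZVP//B3LYP-D3(BJ)/def2-SVP in the gas phase for the 2-methylcyclopropyl (cis) member, 87.8 kcal/mol, and that for the propyl member, 88.4 kcal/mol, are about the same. Across all six we have a range of 3.4 kcal/mol between the lowest and the highest value of the barrier in electronic energy above the minimum at the reactant end of the path at ωB97M-V/def2-TZVP//B3LYP-D3(BJ)/def2-SVP in the gas phase in the series.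

Now the saddle point itself, and how far each bond has travelled. One note on the scale we use: the bond orders are of Wiberg's kind, in the IAO basis, at B3LYP-D3(BJ)/def2-SVP. The transition state is central in all six members.

We start with the carbamoylmethyl member, where the optimised structure has lengths of 1.36 Å for C2-H1 and 1.35 Å for O1-H1 and 1.95 Å for C2-C7 at the transition state of the carbamoylmethyl member. In terms of bond order, C2-H1 has covered 31% of the way to its product bond order, O1-H1 has covered 74% of the way to its product bond order, and C2-C7 has covered 53% of the way to its product bond order. Where does the forming bond stand beside the two breaking ones? At the transition state of the carbamoylmethyl member, C2-H1 is less advanced than O1-H1, and C2-C7 is further along than C2-H1 at the transition state of the carbamoylmethyl member.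

Its partner on the board, the oxetan-2-yl member, has lengths of 1.36 Å for C2-H1 and 1.36 Å for O1-H1 and 1.95 Å for C2-C7 at the transition state of the oxetan-2-yl member. Its bond orders give the same kind of account: C2-H1 has covered 30% of the way to its product bond order, O1-H1 has covered 74% of the way to its product bond order, and C2-C7 has covered 53% of the way to its product bond order.

We add one member with an all-carbon ring, the 2-methylcyclopropyl (cis) member, whose saddle point has lengths of 1.40 Å for C2-H1 and 1.31 Å for O1-H1 and 2.00 Å for C2-C7 at the transition state of the 2-methylcyclopropyl (cis) member. Here again we ask about the forming bond. O1-H1 is further along than C2-H1 at the transition state of the 2-methylcyclopropyl (cis) member, and at the transition state of the 2-methylcyclopropyl (cis) member, C2-C7 is further along than C2-H1.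

One more quantity goes on the board, taken between the two ends of the path for every member. As computed for all six, in rising order of the reaction energy in electronic energy between the minima at the two ends of the path at ωB97M-V/def2-TZVP//B3LYP-D3(BJ)/def2-SVP in the gas phase: the 2-methylcyclopropyl (cis) member, 7.7 kcal/mol; the oxiran-2-yl member, 10.2 kcal/mol, and the propyl member, 10.4 kcal/mol, and the methoxymethyl member, 10.8 kcal/mol, and the carbamoylmethyl member, 11.0 kcal/mol, about the same; the oxetan-2-yl member, 16.6 kcal/mol.

Does the reaction energy go along with the barrier here?

Among the six members, in every pair that differs in both, the lower barrier in electronic energy above the minimum at the reactant end of the path at ωB97M-V/def2-TZVP//B3LYP-D3(BJ)/def2-SVP in the gas phase goes with the lower reaction energy between the minima at the two ends of the path; in four further pairs the barrier differs though the reaction energy does not.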